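`COC(OC)[C-:5]([CH:6]=[CH2:2])[N+:3]#[C:1]C>>COC(OC)[C:5]1=[CH:6][CH2:2][C:1](C)=[N:3]1`

`CO[C-:5]([CH:6]=[CH2:2])[N+:3]#[C:1]C>>CO[C:5]1=[CH:6][CH2:2][C:1](C)=[N:3]1`

The two reactions drawn here belong to one class: read from left to right, each is a 1,5-electrocyclisation of a C-vinyl nitrile ylide.

Both reactions use one chain of five atoms, C1, N3, C5, C6 and C2, in the dimethoxymethyl member as in the methoxy member. In each reactant C5 carries the formal negative charge and N3 the formal positive charge. C5 is singly bonded to N3, N3 is triply bonded to C1, and C1 bears a methyl group. C5 also bears a vinyl group, whose double bond joins C6 to the methylene end C2. The one new bond is C1-C2, which forms between the two ends of the chain and closes the ring. No bond breaks as drawn. C5-C6 rises to a double bond, and C6-C2 drops to a single bond. C1 and N3, triply bonded in the reactant, are doubly bonded in the product. The one group that differs sits on C5: the dimethoxymethyl member has a carbon there bearing two methoxy groups and one hydrogen, and the methoxy member has a methoxy group attached through its oxygen. C5 is no end of the new bond; its neighbours N3 and C6 are bonded to C1 and C2 respectively. Each product is a neutral five-membered ring of C5, C6, C2, C1 and N3, with the varied group still on C5.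

No structure is optimised anew for the other kind of energy: geometries and harmonic frequencies are those of B3LYP-D3(BJ)/def2-SVP; the zero of both barriers is the reactant at its lowest located minimum; at 1.0 kcal/mol or less a gap counts as too close to call; all barriers here come from one level, B3LYP-D3(BJ)/def2-SVP, in the gas phase; to get the zero-point-corrected energy, the harmonic vibrations' zero-point energy is added to the electronic energy.

In electronic energy one finds a barrier of 12.3 kcal/mol for the dimethoxymethyl member and of 10.1 kcal/mol for the methoxy member; between the two lies a gap of 2.2 kcal/mol, the methoxy member being the lower.

The barriers in the zero-point-corrected energy are 11.8 kcal/mol for the dimethoxymethyl member and 9.8 kcal/mol for the methoxy member; the gap is 2.0 kcal/mol, and the lower barrier is the methoxy member's.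

From electronic energy to the zero-point-corrected energy the dimethoxymethyl member's barrier moves by -0.5 kcal/mol and the methoxy member's by -0.3 kcal/mol; the methoxy member's barrier less the dimethoxymethyl member's makes a gap of -2.2 kcal/mol before the change and of -2.0 kcal/mol after, a move of 0.2 kcal/mol.

For the 112 pairs counted in this class, which 98 reactions make up, the sizes of the moves have these medians: 0.4 kcal/mol for a barrier, 0.1 kcal/mol for a gap; for eight of ten gaps the move is 0.3 kcal/mol or less; of the 57 pairs whose gap is called in electronic energy, the order in the zero-point-corrected energy is the same in 54, the reverse in none and too close to call in 3; the count takes in this pair too.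

With a further pair of the class in view, the gap in the zero-point-corrected energy is estimated as the gap in electronic energy, plus or minus 0.3 kcal/mol in eight cases of ten; a single barrier is another matter: its median move, 0.4 kcal/mol, is at least twice the gap's, 0.1 kcal/mol; how true the harmonic treatment is lies outside these numbers.

With 0.2 kcal/mol, the move of this pair's gap lies within the allowance of 0.3 kcal/mol; the order of the two holds, with the methoxy member the lower in electronic energy as in the zero-point-corrected energy.

How often such an estimate holds was counted on some computed cases of the class; for further cases it may hold less often.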